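What could the forecaster see? It saw the structures, the bonds that change, the level, the medium and what was asked. It saw no number of the calculation. I take up the same drawing: `C[N:9](Cc1ccc(-c2ccccc2)cc1)[C@H]1C[C@@H](N=C=S)C1.[CH3:7][Br:3]>>c1c(ccc(c1)-c1ccccc1)C[N+:9]([CH3:7])([C@H]1C[C@H](C1)N=C=S)C.[Br-:3]`.

I read it slowly. The substrate holds a four-membered carbon ring with an isothiocyanate group on it. N9 is a tertiary nitrogen. It carries a methyl group, that ring and a benzyl group with a second phenyl ring. C7 is the carbon of the bromomethane. N9-C7 forms and C7-Br3 breaks. The products are an ammonium cation and bromide.

In kind, the step is an SN2 attack on an alkyl halide by a tertiary amine.

Now the forecast. The forecaster pictured N9 attacking C7 from the back. The forecaster reasoned that the separation of charge would be the main source of the barrier. It thought the attraction within the pair and the polarisability of the large substrate would offset that only in part. It expected bromide as leaving group and a trialkyl amine as nucleophile to bring the barrier below that of the smallest model systems. The forecaster judged the penalty from the groups on N9 to be small. It assumed a slight loss of nucleophilicity from the isothiocyanate group. It expected a strongly polar transition state with the new bond substantially formed. It expected N9-C7 to be somewhat long beside ammonia-type cases, given the good nucleophile. It expected C7-Br3 to be stretched well beyond its normal length.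

I turn to the calculation. A neural network potential named OrbMol v2 supplied the structures and energies. Counting starts at the partners' complex, in gas-phase electronic energy, if nothing else is said.

What is the barrier? The step faces a 26.4 kcal/mol barrier. The blind forecast of 20.0 kcal/mol for the barrier lay 6.4 kcal/mol too low. The path was followed from one starting conformer.

I commit to that and go on to the bonds. GFN2-xTB supplied charges and Wiberg bond orders.

I take N9-C7 now. The product has N9-C7 measuring 1.50 Å at the product end of the path, and the saddle point shows an N9-C7 separation of 1.94 Å at the saddle. The guess of 2.08 Å for N9-C7 lay 0.14 Å too long.

How far has each bond changed? The saddle point carries a bond order of 0.38 for N9-C7, beside a bond order of 0.55 for C7-Br3.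

I take C7-Br3 now. The reactant has a C7-Br3 length of 1.94 Å at the start of the path, and the saddle point shows C7-Br3 at 2.47 Å at the transition state. The forecast of 2.49 Å for C7-Br3 came out 0.02 Å too long. The potential imitates ωB97M-V/def2-TZVPD.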